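How close can someone come to this reaction's barrier and transition state from the drawing alone?

Let us begin with what the forecaster had. It could see the drawn structures and the bonds that change, and it could see no computed number of any kind. Here is the step that lay in front of it: `O=C(C[C:1](CC(=O)C(F)(F)F)=[O+:6][O-:5])C(F)(F)F.C[OH:3]>>C[O:3][C:1](CC(=O)C(F)(F)F)(CC(=O)C(F)(F)F)[O:6][OH:5]`.

As drawn, from left to right, this step is a gas-phase addition of the O-H bond of a single water or alcohol molecule across a carbonyl oxide.

Partner A is `O=C(C[C:1](CC(=O)C(F)(F)F)=[O+:6][O-:5])C(F)(F)F`, which bears C1, O5 and O6, and partner B is `C[OH:3]`, which bears O3 and H3.

Read the drawing slowly, the way the forecaster had to. C1 bears two methylene arms, and each arm ends in a ketone carrying a trifluoromethyl group. C1 is doubly bonded to O6, which carries a positive formal charge, and O6 is joined to O5, which carries a negative one. On the product side, C1 holds O3 and O6 by single bonds, and the former H3 sits on O5. So C1-O3 forms, O5-H3 forms and O3-H3 breaks, while C1-O6 drops to a single bond.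

Now follow the reasoning. The forecaster reasoned that O3 would attack C1 while H3 would pass to O5 in one motion. The forecaster argued that two carbon substituents on C1 would normally raise the barrier. It thought the trifluoromethyl ketone units would pull charge away from C1 and partly offset that effect. The forecaster expected a positive barrier above the separated molecules.

For the geometry, it pictured the proton moving only a little while the carbon-oxygen bond would be on its way to forming. The forecaster expected O3-H3 to be stretched moderately from its equilibrium value and O5-H3 to be still long. The forecaster concluded that the saddle point would be early, because the proton transfer should lag and the step should release much energy.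

With that reasoning in mind, we can turn to the calculation, and we take the energies to begin with. The level is ωB97M-V/def2-TZVP//B3LYP-D3(BJ)/def2-SVP in the gas phase and the energies are given in electronic energy, unless something else is named; a barrier is counted from the separated molecules. For the whole step, the calculation gives a -45.6 kcal/mol reaction energy in electronic energy between the separate, relaxed molecules of the two sides at ωB97M-V/def2-TZVP//B3LYP-D3(BJ)/def2-SVP in the gas phase. The climb to the saddle point comes out as a barrier of 7.5 kcal/mol in electronic energy above the complex of the two partners at ωB97M-V/def2-TZVP//B3LYP-D3(BJ)/def2-SVP in the gas phase. The same saddle point also stands at a barrier of -4.3 kcal/mol in electronic energy above the separated molecules at ωB97M-V/def2-TZVP//B3LYP-D3(BJ)/def2-SVP in the gas phase. The blind forecast of 7.0 kcal/mol for the barrier in electronic energy above the separated molecules at ωB97M-V/def2-TZVP//B3LYP-D3(BJ)/def2-SVP in the gas phase was 11.3 kcal/mol too high.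

Counted from the separated molecules this barrier is negative: the two first bind to a complex 11.8 kcal/mol below them, and the saddle point still lies below where they started.

Now leave the energies and look at the saddle point itself. In the calculation it has a single imaginary frequency of 354i cm-1, and the path has a single stage. Of the stretching of the three forming and breaking bonds in the imaginary mode, O5-H3 makes up 60%.

Take the bonds one at a time, beginning with the one that breaks. O3-H3 starts from an O3-H3 distance of 0.98 Å at the reactant end of the path, and the optimised structure has an O3-H3 distance of 1.06 Å at the transition state. The forecast of 1.08 Å for O3-H3 was 0.02 Å too long, which counts as a hit.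

The proton's new bond is next, and the optimised structure has an O5-H3 distance of 1.52 Å. The forecast of 1.42 Å for O5-H3 was 0.10 Å too short, which counts as a hit. At the close of the path stands an O5-H3 distance of 0.97 Å at the product end of the path.

The remaining bond to look at joins the two partners, with a C1-O3 distance of 1.93 Å at the transition state and then a C1-O3 distance of 1.40 Å at the product end of the path.

Next come the frontier orbitals, with the HOMO of partner B at -7.3 eV at B3LYP-D3(BJ)/def2-SVP and the LUMO of partner A at -3.3 eV at B3LYP-D3(BJ)/def2-SVP. The gap from the HOMO of partner A to the LUMO of partner B at B3LYP-D3(BJ)/def2-SVP, 8.9 eV, is larger than the gap from the HOMO of partner B to the LUMO of partner A at B3LYP-D3(BJ)/def2-SVP, 3.9 eV.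

Before we go on to charges and bond orders, one convention: the bond orders are of Wiberg's kind, in the IAO basis and the charges are IAO charges, at B3LYP-D3(BJ)/def2-SVP. Charge between the partners comes to this: partner B has given up 0.14 e of charge at the transition state, and partner A has taken up 0.14 e of charge at the transition state.

Bond by bond, the saddle point carries a bond order of 0.39 for C1-O3 at the transition state, a bond order of 0.24 for O5-H3 and a bond order of 0.62 for O3-H3. Right beside them stands a bond order of 1.30 for C1-O6.

The last question is where the saddle point lies between the two ends of the path. C1-O3 stands at 40% of its change in bond order, O5-H3 stands at 24% of its change in bond order, and O3-H3 stands at 23% of its change in bond order. The calculation also gives a synchronicity of 0.80 at the transition state. The three forming and breaking bonds have made 29% of their change in bond order on average at the transition state. The blind forecast that the transition state would be early holds: the saddle point is early.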